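`Br[c:3]1[cH:6][cH:9]o[cH:8]1.C[C:7](c1ncco1)=[S:1]`

Two bonds have to be made here, C9-C7 and C8-S1, in `Br[c:3]1[cH:6][cH:9]o[cH:8]1.C[C:7](c1ncco1)=[S:1]>>C[C@@:7]1(c2ncco2)[C@@H:9]2O[C@@H:8]([C:3](Br)=[CH:6]2)[S:1]1`. As drawn, from left to right, this step is a hetero-Diels-Alder reaction of a diene with a thiocarbonyl compound. Reading the drawing: the furan ring carries bromine on C3, and its two carbons next to oxygen, C8 and C9, are the ones that take the new bonds. C7 bears a methyl group and an oxazole ring and is double-bonded to S1. In the product C7-S1 drops to a single bond, C6-C3 rises to a double bond, and C9-C6 and C3-C8 drop to single bonds, with the furan oxygen now bridging C8 and C9. At the saddle point the reacting atoms form a ring of six atoms, and the shape is exo.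

The saddle point and the minima on both sides were optimised at B3LYP-D3(BJ)/def2-SVP in the gas phase; every other level here is a single point on those structures. How high is the barrier to this step? How far does that number differ from level to level? And what of the reaction energy? What follows is electronic energy at B3LYP-D3(BJ)/def2-SVP in the gas phase, with each barrier counted from the separated molecules, wherever nothing else is named.

Shifts come first, and the basis set is the place to start. Going from B3LYP-D3(BJ)/def2-SVP to B3LYP-D3(BJ)/6-31G(d)//B3LYP-D3(BJ)/def2-SVP, in electronic energy in the gas phase, moves the barrier, counted from the separated molecules, by 0.3 kcal/mol: the two values count as about the same. Another basis set is next: going from B3LYP-D3(BJ)/def2-SVP to B3LYP-D3(BJ)/def2-TZVP//B3LYP-D3(BJ)/def2-SVP, in electronic energy in the gas phase, raises the barrier, counted from the separated molecules, by 3.4 kcal/mol. Then the dispersion term on its own: at B3LYP-D3(BJ)/def2-SVP, in electronic energy, the D3(BJ) dispersion term lowers the barrier, counted from the separated molecules, by 10.6 kcal/mol. The next shift changes that term and the basis set in one go: going from B3LYP-D3(BJ)/def2-SVP to B3LYP/6-31G(d)//B3LYP-D3(BJ)/def2-SVP, in electronic energy in the gas phase, raises the barrier, counted from the separated molecules, by 11.0 kcal/mol. Last comes a change of both functional and basis set: going from B3LYP-D3(BJ)/def2-SVP to PBE0-D3(BJ)/def2-TZVP//B3LYP-D3(BJ)/def2-SVP, in electronic energy in the gas phase, lowers the barrier, counted from the separated molecules, by 1.2 kcal/mol.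

Now the barriers themselves, in the same order. The calculation starts from an 8.2 kcal/mol barrier above the separated molecules, in electronic energy at B3LYP-D3(BJ)/def2-SVP in the gas phase. Next stands an 8.5 kcal/mol barrier above the separated molecules, in electronic energy at B3LYP-D3(BJ)/6-31G(d)//B3LYP-D3(BJ)/def2-SVP in the gas phase. Then comes an 11.6 kcal/mol barrier above the separated molecules, in electronic energy at B3LYP-D3(BJ)/def2-TZVP//B3LYP-D3(BJ)/def2-SVP in the gas phase. The entry for the dispersion term is an 18.8 kcal/mol barrier above the separated molecules, in electronic energy at B3LYP/def2-SVP//B3LYP-D3(BJ)/def2-SVP in the gas phase. Beside it stands a 19.2 kcal/mol barrier above the separated molecules, in electronic energy at B3LYP/6-31G(d)//B3LYP-D3(BJ)/def2-SVP in the gas phase. The series closes with a 7.0 kcal/mol barrier above the separated molecules, in electronic energy at PBE0-D3(BJ)/def2-TZVP//B3LYP-D3(BJ)/def2-SVP in the gas phase.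

Now the two ends of the path, in that order once again. The series opens with a reaction energy that comes to -7.2 kcal/mol between the separate, relaxed molecules of the two sides, in electronic energy at B3LYP-D3(BJ)/def2-SVP in the gas phase. Next stands a reaction energy that comes to -7.8 kcal/mol between the separate, relaxed molecules of the two sides, in electronic energy at B3LYP-D3(BJ)/6-31G(d)//B3LYP-D3(BJ)/def2-SVP in the gas phase. Then comes a reaction energy that comes to -3.9 kcal/mol between the separate, relaxed molecules of the two sides, in electronic energy at B3LYP-D3(BJ)/def2-TZVP//B3LYP-D3(BJ)/def2-SVP in the gas phase. The fourth entry is a reaction energy that comes to 3.1 kcal/mol between the separate, relaxed molecules of the two sides, in electronic energy at B3LYP/def2-SVP//B3LYP-D3(BJ)/def2-SVP in the gas phase. Beside it stands a reaction energy that comes to 2.6 kcal/mol between the separate, relaxed molecules of the two sides, in electronic energy at B3LYP/6-31G(d)//B3LYP-D3(BJ)/def2-SVP in the gas phase. The calculation ends on a reaction energy that comes to -13.1 kcal/mol between the separate, relaxed molecules of the two sides, in electronic energy at PBE0-D3(BJ)/def2-TZVP//B3LYP-D3(BJ)/def2-SVP in the gas phase.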